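`C/[C:4]([C:2]#N)=[C:8](\O)[NH:1]N`

Around the C8-C4 double bond of the reactant in `C/[C:4]([C:2]#N)=[C:8](\O)[NH:1]N>>C[C:4]#[C:8]O.N#[C:2][NH:1]N`, C4 bears a methyl group and a cyano group, whose carbon is C2, and C8 bears a hydroxyl group and the nitrogen N1 of a hydrazine unit. The steps of one class all share one pattern of changing bonds between the same elements; in this step a carbon-nitrogen bond forms, a carbon-carbon bond breaks, a carbon-nitrogen bond breaks and a carbon-carbon double bond becomes a triple bond; the members are steps that start from one molecule, taken from a public data set and computed anew. Of a structure only the changing bonds, and which of them have an atom in common, decide on membership; 10 non-hydrogen atoms is the largest member's size. N1 carries one hydrogen and an amino group, and the double bond is drawn with C2 and N1 on the same side. In the reactant N1 and C2 are joined through C8 and C4, with no bond between them. The reactant `C/[C:4]([C:2]#N)=[C:8](\O)[NH:1]N` is one open-chain molecule without formal charges, and the products `C[C:4]#[C:8]O` and `N#[C:2][NH:1]N` are two separate molecules. In the step, N1-C2 forms between the hydrazine nitrogen and the cyano carbon. In the same step, C4-C2 breaks, which takes the cyano group off C4, and N1-C8 breaks, which takes the hydrazine unit off C8. C8-C4 rises to a triple bond. At the saddle point the reacting atoms N1, C2, C4 and C8 form a ring of four atoms. New in the products are the cyano group on N1 in one molecule and, in the other, a triple bond with methyl on C4 and hydroxyl on C8 as the sole substituents at its ends. In this class one molecule passes through the saddle point; level, geometries and harmonic frequencies: B3LYP-D3(BJ)/def2-SVP; an ideal gas, 298.15 K, 1 atm; barriers count from the minimum at the reactant end of the path. To reach a free energy of activation the electronic barrier is corrected for zero-point energy, for thermal enthalpy and, through minus the temperature times its change, for entropy. In free energy the barrier of this step reads 94.4 kcal/mol, in electronic energy 97.3 kcal/mol: they differ by the correction, -2.9 kcal/mol. By itself the entropy term is -0.3 kcal/mol: on one molecule's way to the saddle point, translation and nearly all rotation stay as they were. The class is counted over 50 steps: their median correction is -2.6 kcal/mol, and four in five of them fall between -4.0 kcal/mol and -1.3 kcal/mol; the step told here lies inside that range. Taking 2.6 kcal/mol off the electronic barrier of each of these steps gave the one in free energy to within 1.4 kcal/mol in at least four cases in five: the margin to keep. Here: 97.3 kcal/mol less 2.6 kcal/mol leaves 94.7 kcal/mol, against 94.4 kcal/mol computed: 0.3 kcal/mol apart, inside the margin.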